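`c1ccc([N-:4][N+:3]#[CH:6])cc1.O=[N+]([O-])[CH:1]=[CH2:7]`

The bonds to be made are C6-C7 and N4-C1, and this is the step as drawn: `c1ccc([N-:4][N+:3]#[CH:6])cc1.O=[N+]([O-])[CH:1]=[CH2:7]>>O=[N+]([O-])[C@H:1]1[N:4](c2ccccc2)[N:3]=[CH:6][CH2:7]1`. As drawn, from left to right, this step is a 1,3-dipolar cycloaddition of a nitrile imine to an alkene.

Reading the drawing atom by atom, I start with the left-hand partner, `[CH:6]#[N+:3][N-:4]c1ccccc1`. Its carbon C6 carries one hydrogen and is triply bonded to N3, which bears the formal positive charge. N3 is singly bonded to N4, which bears the formal negative charge and the phenyl ring. The other partner, `[CH2:7]=[CH:1][N+](=O)[O-]`, is a two-carbon alkene: C1 holds the nitro group and C7 is the methylene end. So C6 has to end up bonded to C7, and N4 to C1. No pair of bonded atoms comes apart: C7-C1 drops to a single bond, and C6-N3 goes from a drawn triple bond to a drawn double bond. The drawn product, `O=[N+]([O-])[C@@H:1]1[CH2:7][CH:6]=[N:3][N:4]1c1ccccc1`, has a five-membered ring of C1, N4, N3, C6 and C7, with the nitro group on C1 and the phenyl ring on N4.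

The drawing leaves two things open: the place of the transition state, and the way the two new bonds share the path. Two conventions come in here. Here the level is B3LYP-D3(BJ)/def2-SVP in the gas phase, energies are told in electronic energy and a barrier is measured from the complex of the two partners, save where something else is named. By bond order is meant the Wiberg bond order in the IAO basis, by charge the IAO charge.

With the two forming bonds in view, where on the way does the transition state lie? The transition state comes at 17% of the stretch of the path in which the bonds change. The atoms to look at there are C6 and C7, then N4 and C1. The point at 17% of the stretch of the path in which the bonds change has an electronic energy at B3LYP-D3(BJ)/def2-SVP in the gas phase of 2.5 kcal/mol above the complex of the two partners, with 2.28 Å for C6-C7 (bond order 0.27), 2.68 Å for N4-C1 (0.11). For the height of this step the calculation gives a 2.5 kcal/mol barrier at B3LYP-D3(BJ)/def2-SVP in the gas phase, in electronic energy, above the complex of the two partners. Beside it stands a 5.1 kcal/mol barrier at ωB97M-V/def2-TZVP//B3LYP-D3(BJ)/def2-SVP in the gas phase, in electronic energy, above the complex of the two partners.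

How much of their change have the two forming bonds made at the transition state? At the transition state the two forming bonds stand, on average, at 16% of their change in bond order; under 40% counts as early and over 60% as late, so it is early; the per cent of the stretch measures something else, the place on the way.

Do C6-C7 and N4-C1 change together, or one after the other? Along the path C6-C7 changes before N4-C1. C6-C7 has made half of its change by 30% of the stretch of the path in which the bonds change, and N4-C1 has made half of its change by 68% of that stretch. The path has a single stage.

The same two bonds, C6-C7 and N4-C1, are the ones to read at the next point. The point at 76% of the stretch of the path in which the bonds change has an electronic energy at B3LYP-D3(BJ)/def2-SVP in the gas phase of 30.2 kcal/mol below the complex of the two partners, with 1.53 Å for C6-C7 (bond order 0.97), 1.97 Å for N4-C1 (0.62). The point at 76% of that stretch is not the path's end: its energy stands 28.3 kcal/mol above the minimum at the product end of the path. The calculation puts the step at a -58.5 kcal/mol reaction energy at B3LYP-D3(BJ)/def2-SVP in the gas phase, in electronic energy, between the minima at the two ends of the path.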